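Start with what sits at the reacting atoms. The dipole is the same in all five members: `O=C1CC[N+:7](=[CH2:6])[N-:4]1`. Its C6 is a bare methylene end, double-bonded to N7, and N7 carries the formal plus charge. N4 carries the formal minus charge and is bonded to N7 and to the ring carbonyl carbon. The alkene partner, with the ethyl member as the example, is `CC[C:1](C)=[CH2:8]`. C8 is a bare methylene end, and C1 bears a methyl group plus the group that varies.

The whole reaction, drawn for the ethyl member, is `O=C1CC[N+:7](=[CH2:6])[N-:4]1.CC[C:1](C)=[CH2:8]>>CC[C@@:1]1(C)[N:4]2C(=O)CC[N:7]2[CH2:6][CH2:8]1`. Two bonds form: C6-C8 and N4-C1. In the same step C6-N7 drops to a single bond and C8-C1 drops to a single bond. The product `CC[C@:1]1(C)[CH2:8][CH2:6][N:7]2CCC(=O)[N:4]21` is two five-membered rings sharing the nitrogen-nitrogen bond. C1 ends up bonded to N4, C8, the methyl group and the varied group.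

What changes from member to member is one group, and it sits directly on C1, the alkene carbon that ends up on N4. The dipole is the same throughout, and so is the methyl group on C1. The five partners are ethyl `C=C(C)CC`, acetamido `C=C(C)NC(C)=O`, methoxymethyl `C=C(C)COC`, cyclopropyl `C=C(C)C1CC1` and ethoxy `C=C(C)OCC`.

Sort them by the atom bonded to C1. In three of them that atom is carbon: ethyl, methoxymethyl and cyclopropyl. The ethyl group is a plain two-carbon chain. The methoxymethyl group has an oxygen one carbon out from the alkene. The cyclopropyl group is a three-membered carbon ring. In the other two the atom on C1 is a heteroatom: nitrogen in the acetamido group, where that nitrogen also bears an acetyl carbonyl and a hydrogen, and oxygen in the ethoxy group, where that oxygen carries an ethyl chain.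

From these structures alone the forecaster reasoned that the alkene would feed electron density from C8 into the dipole at C6. The forecaster reasoned that partial positive charge would build on C1, and that the group best able to stabilise it would give the lowest barrier. The ethoxy oxygen should be the strongest donor through its lone pair, and the ethoxy member should come lowest. The acetamido nitrogen should donate too, but the forecaster thought that the amide carbonyl would weaken it and put this member second. The cyclopropyl group should donate moderately through its bent ring bonds and come third. Ethyl should give only weak inductive donation and come fourth. The methoxymethyl oxygen should withdraw inductively from one carbon away, and this member should have the highest barrier of the five.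

Now the energies. Unless something else is named, an energy here is an electronic energy at ωB97M-V/def2-TZVP on geometries from B3LYP-D3(BJ)/def2-SVP in the gas phase and a barrier is counted from the complex of the two partners. Each member's transition state is the exo one; the endo paths are not compared here. Endo and exo go by the alkene's methyl group here, and not by the group that is varied. On the order of the barriers: the blind forecast that the barriers would rise in the order the ethoxy member, the acetamido member, the cyclopropyl member, the ethyl member and the methoxymethyl member stays open: the calculation does not settle it: in rising order of the barrier in electronic energy above the complex of the two partners at ωB97M-V/def2-TZVP//B3LYP-D3(BJ)/def2-SVP in the gas phase: the cyclopropyl member, 15.1 kcal/mol, and the methoxymethyl member, 15.1 kcal/mol, and the acetamido member, 15.8 kcal/mol, and the ethoxy member, 16.0 kcal/mol, and the ethyl member, 16.1 kcal/mol, about the same. All five lie inside a range of 1.0 kcal/mol between the lowest and the highest value of the barrier in electronic energy above the complex of the two partners at ωB97M-V/def2-TZVP//B3LYP-D3(BJ)/def2-SVP in the gas phase in the series. Beside it goes a range of 1.3 kcal/mol between the lowest and the highest value of the barrier in electronic energy above the complex of the two partners at B3LYP-D3(BJ)/def2-SVP in the gas phase in the series.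

What else changes from one member to the next? Every member forms the same two bonds. The first quantity to ask about is the reaction energy. In rising order of the reaction energy in electronic energy between the minima at the two ends of the path at ωB97M-V/def2-TZVP//B3LYP-D3(BJ)/def2-SVP in the gas phase: the ethyl member, -39.0 kcal/mol; the cyclopropyl member, -37.8 kcal/mol, and the ethoxy member, -37.4 kcal/mol, about the same; the methoxymethyl member, -34.6 kcal/mol; the acetamido member, -31.2 kcal/mol.

Next the bonds and charges. By bond order is meant the Wiberg bond order in the IAO basis, by charge the IAO charge, at B3LYP-D3(BJ)/def2-SVP. The transition state is early in all five members. How far has each new bond come?

Begin with the two heteroatom partners. For the ethoxy member, C6-C8 has covered 45% of the way to its product bond order at the transition state of the ethoxy member, and N4-C1 has covered 17% of the way to its product bond order. C6-C8 is further along than N4-C1 at the transition state of the ethoxy member. Turning to the nitrogen partner, C6-C8 has covered 45% of the way to its product bond order at the transition state of the acetamido member, and N4-C1 has covered 18% of the way to its product bond order. At the transition state of the acetamido member, N4-C1 is less advanced than C6-C8.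

Now the partners with carbon on C1. With the plain chain, C6-C8 has covered 42% of the way to its product bond order at the transition state of the ethyl member, and N4-C1 has covered 24% of the way to its product bond order. With the three-membered ring, C6-C8 has covered 43% of the way to its product bond order at the transition state of the cyclopropyl member, and N4-C1 has covered 23% of the way to its product bond order. Both of these have a plain statement to go with them: at the transition state of the ethyl member, N4-C1 is less advanced than C6-C8, and at the transition state of the cyclopropyl member, N4-C1 is less advanced than C6-C8. For the partner with the oxygen one carbon out, C6-C8 has covered 43% of the way to its product bond order at the transition state of the methoxymethyl member, and N4-C1 has covered 23% of the way to its product bond order.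

Now the charge on C1, the atom that carries the varied group. In rising order of the charge on C1 at the transition state: the methoxymethyl member, 0.08 e, and the cyclopropyl member, 0.09 e, and the ethyl member, 0.09 e, about the same; the acetamido member, 0.16 e; the ethoxy member, 0.27 e.

Two further atoms, with ethyl set beside ethoxy. At the alkene's methylene end the pair is -0.32 e on C8 at the transition state of the ethyl member and -0.35 e on C8 at the transition state of the ethoxy member. On the dipole's nitrogen the pair is -0.33 e on N4 at the transition state of the ethyl member and -0.36 e on N4 at the transition state of the ethoxy member.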